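Note to self, starting at the reactant end of the path, with every bond of the ring still in place: the step as drawn is `C[n:2]1[n:5][c:3](-c2c(F)c(F)c(F)c(F)c2F)[o:8][c:4]1=O>>C[N-:2][N+:5]#[C:3]c1c(F)c(F)c(F)c(F)c1F.O=[C:4]=[O:8]`.

The step drawn here, read from left to right, is a loss of carbon dioxide from a 1,3,4-oxadiazol-2(3H)-one to a nitrile imine.

The left side is one molecule, `Cn1nc(-c2c(F)c(F)c(F)c(F)c2F)oc1=O`, and the right side is two, `C[N-][N+]#Cc1c(F)c(F)c(F)c(F)c1F` and `O=C=O`.

Walking round the reactant ring: it has five atoms, N2, N5, C3, O8 and C4, and C4 closes back onto N2. N2 carries the methyl group. N5 carries no substituent. C3 carries the pentafluorophenyl group, a six-membered aryl ring attached through one carbon, with fluorine on each of the other five carbons. O8 is the ring oxygen, bonded to C3 and to C4. C4 is the carbonyl carbon: it bears the exocyclic oxygen through a double bond and is also bonded to O8 and N2. The reactant as drawn has no formal charges.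

Now the bonds. Two bonds break, C3-O8 and N2-C4, and no pair of atoms that is apart in the reactant is bonded in the products. The two breaking bonds share no atom. They lie on either side of the link between O8 and C4. One end of C3-O8 is the carbon with the aryl group; one end of N2-C4 is the nitrogen with the methyl group, and the other is the carbonyl carbon.

Cutting those two bonds opens the ring and divides it into two fragments. One fragment is C4 with its exocyclic oxygen and O8. In it, C4-O8 rises to a double bond, and this unit leaves as carbon dioxide, which bears no substituent at all. The other fragment is a chain: the methyl group, N2, N5, C3 and the aryl group. N2 and N5 remain bonded to each other, N2 still carries the methyl group, and C3 still carries the aryl group. Drawn with localised bonds, the reactant ring has C3-N5 as a double bond, and the product has it as a triple bond. The product formula places a formal positive charge on N5 and a formal negative charge on N2.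

Where on the path does the saddle point lie, measured by these two breaking bonds?

At B3LYP-D3(BJ)/def2-SVP in the gas phase: electronic energies, counted from the minimum at the reactant end of the path; a bond's progress is the share made of its change in Wiberg bond order between the path's two ends. 52.8 kcal/mol up to the saddle point, +37.1 kcal/mol from end to end of the path. The saddle point has C3-O8 at 2.42 Å (bond order 0.12) and N2-C4 at 1.70 Å (bond order 0.57). On the mean the two breaking bonds have come 69% of their way at the saddle point; the 44 steps of its class computed alike show a median of 70%, eight of ten between 68% and 70%: this step lies at the lower edge of that span, within a point of its end. Halved at the median of their reaction energies, +37.1 kcal/mol, these steps show a median of 70% at the saddle points of the less uphill half and of 70% in the other half: within a point of each other: in this class the two halves do not part; this step is of the less uphill half. Its class beside two others computed alike, in the order of their median reaction energies; each gives that median and the median of how far the bonds have come at the saddle points: 258 steps of the kind a 1,3-dipolar cycloaddition of an azomethine ylide to an alkene: -43.0 kcal/mol, 27%; 55 steps of the kind a 4 pi electrocyclic ring closure of a pentadienyl cation: -19.9 kcal/mol, 29%; this step's own class, 44 steps: +37.1 kcal/mol, 70%. In 98 of every 100 steps of this step's class the bond that stands in C3-O8's place is further along at the saddle point than the one in N2-C4's, in 0 the other way round; in 2 the two are level or no call can be made; in this step C3-O8 is the further along. On a next step of this step's class allow for 2 points to either side of the class's median: eight of ten or more of its steps lie within that.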